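`CC[N:1]=[N+:7]=[N-:2].COCC[C:8]#[CH:4]`

An ethyl group sits on N1 of `CC[N:1]=[N+:7]=[N-:2]`, while C8 of `COCC[C:8]#[CH:4]` carries a methoxyethyl chain and C4 a single hydrogen. Both molecules end up in `CC[n:1]1[n:7][n:2][c:8](CCOC)[cH:4]1`. The step drawn here, read from left to right, is a 1,3-dipolar cycloaddition of an azide to an alkyne. Note to self on the azide: it is a chain of three nitrogens, N1, N7 and N2, with the formal plus charge on N7 and the formal minus charge on N2, the bare end atom. The alkyne is terminal, with C4 as its end carbon and C8 as its inner carbon, and the two are joined by a drawn triple bond. Two bonds form, N1-C4 and N2-C8. The ethyl-bearing nitrogen bonds to the hydrogen-bearing carbon, and the bare end nitrogen bonds to the chain-bearing carbon. The product is a five-membered ring of three nitrogens and two carbons, drawn with no formal charges. N7-N2, drawn double in the azide, is a ring bond there, and C4-C8, drawn triple in the alkyne, is a ring bond too. One level serves throughout, B3LYP-D3(BJ)/def2-SVP, and the energies are electronic; every barrier is taken from the separated molecules; the structures are the gas-phase ones throughout, and a solvent model is laid on them in single-point calculations. This step's barrier is 16.0 kcal/mol in the gas phase and 17.7 kcal/mol in a conductor-like polarizable continuum model of acetonitrile, a shift of +1.7 kcal/mol with the change of medium. With 486 steps of this class counted, this change of medium moves the barrier by +2.0 kcal/mol in the median; +1.0 kcal/mol to +3.1 kcal/mol covers eight of ten steps; this step, itself counted, lies within that span. With a further step of the class in view, the barrier in the conductor-like model of acetonitrile is estimated as the one in the gas phase plus 2.0 kcal/mol; the margin on that is 1.1 kcal/mol, the farthest that the span runs from its median; such a margin leaves the continuum model's own error aside; at 1.1 kcal/mol the margin is over half of the median's 2.0 kcal/mol: the rule says which way the barrier shifts rather than how far. Worked through for this step, 16.0 kcal/mol plus 2.0 kcal/mol equals 18.0 kcal/mol; the barrier computed in the conductor-like model of acetonitrile is 17.7 kcal/mol; the two lie 0.3 kcal/mol apart, inside the margin; had nothing been added, 1.7 kcal/mol would lie between the two.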